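`COC(OC)[C@@H:9]([SiH3:3])[C:4](C)=[O:5]`

On C9 of the reactant `COC(OC)[C@@H:9]([SiH3:3])[C:4](C)=[O:5]` sit one hydrogen, the silyl group with its three hydrogens on Si3, a dimethoxymethyl group and the carbonyl carbon C4; C4 in turn carries a methyl group and the double-bonded oxygen O5. The product side is `COC(OC)/[CH:9]=[C:4](/C)[O:5][SiH3:3]`. As drawn, from left to right, this step is a 1,3-shift of a silyl group from carbon to oxygen.

Left side: a methyl ketone with the silyl group on its alpha carbon, and C9 is drawn as a stereocentre. The carbon with the two methoxy groups is an acetal carbon, bonded directly to C9. Right side: a silyl enol ether. Si3 passes from C9 to O5: Si3-C9 breaks, and Si3-O5 is the new bond. C9-C4 rises to a double bond, and C4-O5 drops to a single bond. The ketone carbonyl is gone from the product side, and C4 is an alkene carbon bearing the methyl group and O5. O5 has two single bonds, one to C4 and one to Si3. C9 has three neighbours, its hydrogen, the acetal carbon and C4, and its stereocentre is gone. The new double bond is drawn with the acetal carbon and the methyl group on opposite sides.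

Each reaction energy is taken between the reactant and the product, each at its lowest located minimum; both levels are run on one set of geometries, from B3LYP-D3(BJ)/def2-SVP; electronic energies in the gas phase are used throughout. The reaction energy of this step is -5.8 kcal/mol at B3LYP-D3(BJ)/def2-SVP, -8.9 kcal/mol at B3LYP-D3(BJ)/def2-TZVP, a shift of -3.1 kcal/mol. In this class, with 203 steps counted, the median shift is -2.5 kcal/mol and eight of ten fall between -3.3 kcal/mol and -1.8 kcal/mol; this step is among those counted and lies inside that span. Given a further step of the class, take 2.5 kcal/mol off the value at B3LYP-D3(BJ)/def2-SVP, and the result estimates that step's reaction energy at B3LYP-D3(BJ)/def2-TZVP, give or take 0.8 kcal/mol (how far that span reaches from its median); the margin is on the shift between the two levels alone, not on how accurate either level is. Applied to this step, the rule turns -5.8 kcal/mol into -8.3 kcal/mol (less 2.5 kcal/mol); the calculation at B3LYP-D3(BJ)/def2-TZVP has -8.9 kcal/mol; the two values lie 0.6 kcal/mol apart, inside the margin.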